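What happens in `C[C:4](O)=[O:8].C#[C:1][CH:5](C)[CH3:3]>>C[CH:5]=[CH2:3].C#[C:1][C:4](C)(O)[OH:8]`, and how high is its barrier?

Every bond change of this step lies in the ring of six reacting atoms at the saddle point. The class of this step gathers steps that start from two molecules, drawn from a public data set and recomputed at one level, in each of which, as here, a carbon-carbon bond forms, a hydrogen-oxygen bond forms, a carbon-carbon bond breaks, a carbon-hydrogen bond breaks, a carbon-carbon single bond becomes a double bond and a carbon-oxygen double bond becomes a single bond. For the class it counts which bonds change and which of them share an atom, nothing else in the molecules; no member has more than 10 non-hydrogen atoms.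

Now let us read the two partners slowly, one atom at a time. One partner is acetic acid. Its carbonyl carbon, C4, bears a methyl group and a hydroxyl group and is double-bonded to O8. The other partner is a terminal alkyne. C1 is the inner carbon of its triple bond, and a single bond joins C1 to C5. C5 bears one hydrogen and two methyl groups, and C3 is the carbon of one of these. H3 is one of the three hydrogens on C3.

Now the changes, taken one pair at a time. C1-C4 forms and C5-C1 breaks. H3-O8 forms and C3-H3 breaks. C5-C3 rises to a double bond, and C4-O8 drops to a single bond.

Two products result. One is propene, whose double bond is C5-C3, with C3 now a methylene end. The other is a diol: C4 now bears the ethynyl group, its methyl group and two hydroxyl groups, one of them made of O8 and H3.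

Measured from the separated molecules, the two barriers share one level, B3LYP-D3(BJ)/def2-SVP, which also gave geometries and harmonic frequencies; each gas counts as ideal, 1 atm, 298.15 K; in this class two molecules meet at the saddle point. The Gibbs free energy of activation is the electronic barrier plus the changes in zero-point energy and thermal enthalpy, plus the entropy term, which is minus the temperature times the change in entropy. In electronic energy the barrier is 77.3 kcal/mol, in free energy 87.3 kcal/mol: this step's correction comes to +10.0 kcal/mol. Taken alone the entropy term amounts to +13.9 kcal/mol; joining two freely moving molecules into one unit at the saddle point trades translation and rotation for vibration. 48 of this class's steps give a median correction of +10.3 kcal/mol; their middle four fifths span +8.5 kcal/mol to +12.5 kcal/mol; the step told here lies inside that range. To estimate a further step of this class, add 10.3 kcal/mol to its electronic barrier and expect to be within 2.2 kcal/mol, as for at least four in five counted steps. 77.3 kcal/mol plus 10.3 kcal/mol makes 87.6 kcal/mol; computed: 87.3 kcal/mol; the gap, 0.3 kcal/mol, lies inside the margin. On the same geometries the more reliable ωB97M-V/def2-TZVP gives this step an electronic barrier of 88.3 kcal/mol.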